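The bonds to be made and broken carry the atom labels of the reaction `CC(=O)[C:2]#[N+:6][O-:3].COc1ccc(C[C:1]#[CH:5])cc1>>COc1ccc(C[c:1]2[c:2](C(C)=O)[n:6][o:3][cH:5]2)cc1`. As drawn, from left to right, this step is a 1,3-dipolar cycloaddition of a nitrile oxide to an alkyne. Two bonds have to be made: C2-C1, between a carbon of each molecule, and O3-C5, between the oxygen of the nitrile oxide and the terminal alkyne carbon. As drawn, no bond is lost outright and no hydrogen moves, but neither C2-N6 nor C1-C5 stays a triple bond. The nitrile oxide `CC(=O)[C:2]#[N+:6][O-:3]` has a chain of three reacting atoms, C2, N6 and O3. C2 is triply bonded to N6, which carries the formal positive charge, and O3, singly bonded to N6, carries the formal negative charge. Beyond N6, the only substituent on C2 is an acetyl group. The alkyne `[CH:5]#[C:1]Cc1ccc(OC)cc1` has its triple bond between C1 and C5. C5 is the terminal carbon and bears one hydrogen. C1 bears a methylene group, which links the alkyne to a benzene ring with a methoxy group at the opposite ring position. At the saddle point the reacting atoms C1, C2, N6, O3 and C5 form a ring of five atoms. The product `COc1ccc(C[c:1]2[cH:5][o:3][n:6][c:2]2C(C)=O)cc1` holds a new five-membered ring of one nitrogen, one oxygen and three carbons, and it has no formal charges. On this ring C2 bears the acetyl group, C1 bears the methylene group with its benzene ring, and C5 keeps its hydrogen, while N6 and O3 bear no substituent. The geometries come from B3LYP-D3(BJ)/def2-SVP; the barriers, electronic energies in the gas phase, count from the separated molecules. At B3LYP-D3(BJ)/def2-SVP this step's barrier is 6.6 kcal/mol, at B3LYP-D3(BJ)/def2-TZVP 9.5 kcal/mol: a move by +2.9 kcal/mol. The 117 steps of its class computed alike show +2.8 kcal/mol in the median for that change, eight of ten between +2.1 kcal/mol and +3.7 kcal/mol: this step lies inside that span. In eight of ten or more of these steps the class's median, added to the barrier at B3LYP-D3(BJ)/def2-SVP, gave the barrier at B3LYP-D3(BJ)/def2-TZVP to within 0.9 kcal/mol: on a next step of the class computed alike allow for that much. For this step too the sum came within the allowance: 9.4 kcal/mol, 0.1 kcal/mol from its barrier at B3LYP-D3(BJ)/def2-TZVP; without the median added the miss is 2.9 kcal/mol; this step is itself among the 117 steps counted.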